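`[H]/N=C(\C#N)[NH:8][CH2:5]C`

Bonds to track, by label: H5-H8, C5-H5, N8-H8 and C5-N8, all in `[H]/N=C(\C#N)[NH:8][CH2:5]C>>[H]/N=C(C#N)/[N:8]=[CH:5]/C.[H][H]`. The steps of its class are taken from two public data sets and computed anew: those in which the same pattern of bonds between the same elements forms, breaks and changes in order.

The reactant is a single neutral open-chain molecule, `[H]/N=C(\C#N)[NH:8][CH2:5]C`, and no second molecule enters the step. Start from its central carbon, an atom with no label. That carbon bears a cyano group, an imine nitrogen with its own hydrogen, and N8 by a single bond. N8 bears three atoms: the central carbon, H8 and C5. C5 is the methylene carbon of an ethyl group: it bears N8, a methyl group, H5 and a second hydrogen. The two hydrogens H8 and H5 sit on neighbouring atoms, one on the nitrogen and one on the carbon.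

The two bonds that break are C5-H5 and N8-H8. The one bond that forms is H5-H8, and it joins those two hydrogens into `[H][H]`, the small product. The cyano group, the imine nitrogen with its hydrogen, the methyl group and the unnamed hydrogen on C5 stand on neither list of bonds made or broken. At the saddle point the reacting atoms form a ring of four atoms: C5, N8, H8 and H5. C5-N8 rises to a double bond in `[H]/N=C(C#N)/[N:8]=[CH:5]/C`, where N8 bears no hydrogen and C5 keeps its methyl group and one hydrogen.

Geometries from B3LYP-D3(BJ)/def2-SVP; on them electronic energies in the gas phase, barriers from the minimum at the reactant end of the path. This step's barrier is 97.4 kcal/mol at B3LYP/def2-SVP and 97.0 kcal/mol at B3LYP-D3(BJ)/def2-SVP: it moves by -0.4 kcal/mol. The class's own record, 52 steps computed alike: a median move of -0.4 kcal/mol, eight of ten from -0.8 kcal/mol to -0.1 kcal/mol: this step lies inside that span. A small median move, -0.4 kcal/mol: what counts on a next step of this class computed alike is the allowance, 0.4 kcal/mol around the barrier at B3LYP/def2-SVP with the median added: it held in eight of ten or more of these steps. For this step the sum is 97.0 kcal/mol and the barrier at B3LYP-D3(BJ)/def2-SVP 97.0 kcal/mol: 0.0 kcal/mol apart, within the allowance; without the median added the miss is 0.4 kcal/mol; this step is itself among the 52 steps counted.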